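Question: for the addition of `[CH:5]#[N+:7][NH-:3]` to `[CH2:9]=[CH:2]B(OC)OC`, how high is the barrier at each of the levels applied to the same saddle point, and how large is the difference from one level to another?

The bonds change in a ring of five reacting atoms at the saddle point: N3, N7, C5, C9 and C2. The three-atom partner `[CH:5]#[N+:7][NH-:3]` supplies the chain C5, N7, N3, with a formal positive charge on N7 and a formal negative charge on N3. The alkene `COB(OC)[CH:2]=[CH2:9]` supplies C2, which bears the boron with its two methoxy groups, and the methylene end C9. Two bonds form: C5-C9 is a new bond between the carbon terminus of the chain and the methylene end, and N3-C2 is a new bond between the nitrogen terminus and the boron-bearing carbon. Within the chain, C5-N7 is drawn triple in the reactant and double in the product. In the alkene, C9-C2 drops to a single bond. The product is `COB(OC)[C@@H:2]1[NH:3][N:7]=[CH:5][CH2:9]1`, and the whole step reads `[CH:5]#[N+:7][NH-:3].COB(OC)[CH:2]=[CH2:9]>>COB(OC)[C@@H:2]1[NH:3][N:7]=[CH:5][CH2:9]1`.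

The saddle point and the minima on both sides were optimised at B3LYP-D3(BJ)/def2-SVP in the gas phase; every other level is a single point on those geometries. What does each of the other levels do to the barrier, and what barrier does each of them give? For the convention of the energies, barriers are counted from the separated molecules; unless something else is named they are given in electronic energy, in the gas phase, at B3LYP-D3(BJ)/def2-SVP.

The shifts come first, one family of levels after another. With the basis set alone exchanged, going from B3LYP-D3(BJ)/def2-SVP to B3LYP-D3(BJ)/def2-TZVP//B3LYP-D3(BJ)/def2-SVP, in electronic energy in the gas phase, raises the barrier, counted from the separated molecules, by 2.7 kcal/mol. Next come the two single points of the second family. For the first of them, going from B3LYP-D3(BJ)/def2-SVP to M06-2X/6-31G(d)//B3LYP-D3(BJ)/def2-SVP, in electronic energy in the gas phase, raises the barrier, counted from the separated molecules, by 1.6 kcal/mol. For the second, going from B3LYP-D3(BJ)/def2-SVP to M06-2X/6-311+G(d,p)//B3LYP-D3(BJ)/def2-SVP, in electronic energy in the gas phase, raises the barrier, counted from the separated molecules, by 3.0 kcal/mol. The third family again has two members. Here going from B3LYP-D3(BJ)/def2-SVP to ωB97X-D/def2-SVP//B3LYP-D3(BJ)/def2-SVP, in electronic energy in the gas phase, raises the barrier, counted from the separated molecules, by 2.7 kcal/mol. Finally, going from B3LYP-D3(BJ)/def2-SVP to ωB97X-D/def2-TZVP//B3LYP-D3(BJ)/def2-SVP, in electronic energy in the gas phase, raises the barrier, counted from the separated molecules, by 5.3 kcal/mol.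

Now the barriers themselves, in the same order. The geometry's own level yields a barrier of 0.7 kcal/mol in electronic energy above the separated molecules at B3LYP-D3(BJ)/def2-SVP in the gas phase. The first single point has a barrier of 3.5 kcal/mol in electronic energy above the separated molecules at B3LYP-D3(BJ)/def2-TZVP//B3LYP-D3(BJ)/def2-SVP in the gas phase. The second family brings a barrier of 2.3 kcal/mol in electronic energy above the separated molecules at M06-2X/6-31G(d)//B3LYP-D3(BJ)/def2-SVP in the gas phase. Its other member comes out as a barrier of 3.7 kcal/mol in electronic energy above the separated molecules at M06-2X/6-311+G(d,p)//B3LYP-D3(BJ)/def2-SVP in the gas phase. In the third family the calculation finds a barrier of 3.4 kcal/mol in electronic energy above the separated molecules at ωB97X-D/def2-SVP//B3LYP-D3(BJ)/def2-SVP in the gas phase. The remaining single point shows a barrier of 6.0 kcal/mol in electronic energy above the separated molecules at ωB97X-D/def2-TZVP//B3LYP-D3(BJ)/def2-SVP in the gas phase.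

The reaction energies are taken in that order too, beginning with a -61.3 kcal/mol reaction energy in electronic energy between the separate, relaxed molecules of the two sides at B3LYP-D3(BJ)/def2-SVP in the gas phase. Then there is a -55.0 kcal/mol reaction energy in electronic energy between the separate, relaxed molecules of the two sides at B3LYP-D3(BJ)/def2-TZVP//B3LYP-D3(BJ)/def2-SVP in the gas phase. The second family has a -70.4 kcal/mol reaction energy in electronic energy between the separate, relaxed molecules of the two sides at M06-2X/6-31G(d)//B3LYP-D3(BJ)/def2-SVP in the gas phase. Beside it stands a -65.7 kcal/mol reaction energy in electronic energy between the separate, relaxed molecules of the two sides at M06-2X/6-311+G(d,p)//B3LYP-D3(BJ)/def2-SVP in the gas phase. The third family opens with a -70.0 kcal/mol reaction energy in electronic energy between the separate, relaxed molecules of the two sides at ωB97X-D/def2-SVP//B3LYP-D3(BJ)/def2-SVP in the gas phase. The series closes with a -63.9 kcal/mol reaction energy in electronic energy between the separate, relaxed molecules of the two sides at ωB97X-D/def2-TZVP//B3LYP-D3(BJ)/def2-SVP in the gas phase.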